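The question is how far along its path the saddle point of this step lies, and where that places the step among others of its class.

At the reactant end of the path, before any bond has started to change, the two molecules are still unbonded to each other, and the whole change reads `CCC[C:5]#[N+:1][S-:7].NC(=O)[CH:9]=[CH2:4]>>CCC[C:5]1=[N:1][S:7][CH2:4][C@@H:9]1C(N)=O`. The step drawn here, read from left to right, is a 1,3-dipolar cycloaddition of a nitrile sulfide to an alkene.

The nitrile sulfide is `CCC[C:5]#[N+:1][S-:7]`. Its three reacting atoms form the chain C5, N1, S7. C5 is tied to N1 by a triple bond as drawn, N1 carries the formal positive charge, and S7 stands at the end of the chain with the formal negative charge. C5 bears a propyl chain, a plain unbranched alkyl group of three carbons. N1 and S7 bear no group at all.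

The alkene is `NC(=O)[CH:9]=[CH2:4]`. C9 and C4 are its two double-bonded carbons. C9 bears a primary amide group, attached through the carbonyl carbon, and one hydrogen. C4 is a methylene end with two hydrogens and no other group.

Now the bonds. C5 meets C9 and S7 meets C4: C5-C9 forms and S7-C4 forms, one new bond at each end of the three-atom chain. C9-C4, a double bond as drawn, drops to a single bond. C5-N1, a triple bond as drawn, stands as a double bond in the product. Neither of these pairs of atoms comes apart, and no bond of the drawn structures breaks. N1 and S7 stay joined to each other, and their formal charges are gone in the product.

The product is `CCC[C:5]1=[N:1][S:7][CH2:4][C@@H:9]1C(N)=O`. It holds a five-membered ring of three carbons, one nitrogen and one sulfur. Read round the ring, the atoms run C5, N1, S7, C4, C9 and back to C5. The propyl chain stays on C5 and the amide group stays on C9, and the new bond C5-C9 joins these two group-bearing carbons. The new bond S7-C4 joins the sulfur to the methylene carbon, which carries no group. C9 keeps its one hydrogen and is a stereocentre as drawn.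

How far a bond has come means the share that it has made of its change in Wiberg bond order between the path's two ends; energies are electronic, at B3LYP-D3(BJ)/def2-SVP, in the gas phase, counted from the complex of the two partners. The step has a barrier of 11.3 kcal/mol and a reaction energy of -30.8 kcal/mol. The saddle point has C5-C9 at 2.26 Å (bond order 0.27) and S7-C4 at 2.60 Å (bond order 0.33). On the mean the two forming bonds have come 30% of their way at the saddle point; the 410 steps of its class computed alike show a median of 27%, eight of ten between 22% and 32%: this step lies inside that span. Of these steps the half with a reaction energy of -33.6 kcal/mol or under has its saddle points at a median of 26%, the other half at 29%: in this class the bonds have come less far at the saddle points of the more downhill steps; this step is of the less downhill half. Three classes computed alike, in the order of their median reaction energies, each with that median and with the median of how far the bonds have come at its saddle points: this step's class, 410 steps: -33.6 kcal/mol, 27%; a [2+2] cycloaddition of two ketenes to a 4-alkylidene beta-lactone (the diketene type), 251 steps: -30.8 kcal/mol, 33%; a cheletropic loss of sulfur dioxide from a 3-sulfolene to a diene, 408 steps: +1.1 kcal/mol, 54%. On a next step of this step's class allow for 5 points to either side of the class's median: eight of ten or more of its steps lie within that; less far the more downhill that next step is. With the geometries unchanged, a better level, ωB97M-V/def2-TZVP, gives this step a reaction energy of -39.6 kcal/mol. At ωB97M-V/def2-TZVP the median reaction energy for this step's class would be about -44 kcal/mol in place of -33.6 kcal/mol. At ωB97M-V/def2-TZVP the median reaction energy for the cheletropic loss of sulfur dioxide from a 3-sulfolene to a diene would be about +14 kcal/mol in place of +1.1 kcal/mol.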